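A: Here is the reaction with its labels: `COC(=O)O[C:4]1=[CH:2][C@@H:3](C)[O:7][C:5](=O)[CH2:6]1>>COC(=O)O[C:4](/[CH:2]=[CH:3]/C)=[CH2:6].O=[C:5]=[O:7]`. C6-C5 breaks and C3-O7 breaks, and those are the two bonds lost. No new bond joins atoms that were apart.

B: Then what becomes of the bonds that remain between those atoms?

A: C6-C4 rises to a double bond. C2-C3 rises to a double bond. O7-C5 rises to a double bond. C4-C2 drops to a single bond.

B: Walk me round the ring, so that I can place those labels.

A: In `COC(=O)O[C:4]1=[CH:2][C@@H:3](C)[O:7][C:5](=O)[CH2:6]1` the six-membered ring runs C4, C2, C3, O7, C5, C6 and back to C4. C4-C2 is the one carbon-carbon double bond in it. C5 carries the carbonyl oxygen, C3 carries the methyl group and one hydrogen, and C6 is the methylene between C5 and C4. The methyl carbonate group hangs on C4 through its oxygen.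

B: What leaves, and what is left behind?

A: C5 departs with O7 and its carbonyl oxygen as carbon dioxide, `O=C=O`. The chain C6, C4, C2, C3 stays behind as the diene `[CH2:6]=[C:4](/[CH:2]=[CH:3]/C)OC(=O)OC`, with C6 as its methylene end.

B: Does any hydrogen move?

A: None does: C6 keeps two, C2 keeps one and C3 keeps one. C3 is a stereocentre in the ring; in the diene it is a doubly bonded carbon bearing the methyl group, and C2-C3 is drawn trans.

B: All six bond changes belong to this one step, then. How high is its barrier?

A: No structure was relaxed in a solvent: each number there rests on single points at the gas-phase geometries and is set against the gas phase; energies are electronic, at B3LYP-D3(BJ)/def2-SVP, the barrier counted from the minimum at the reactant end of the path; 0.5 kcal/mol or less counts as about the same. In the calculation, the loss of carbon dioxide from this ring has a barrier of 33.4 kcal/mol in the gas phase.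

B: The methyl carbonate group stays on C4 in the diene.

A: For acetonitrile, the conductor-like model lowers the barrier by 3.5 kcal/mol; SMD lowers it by 2.7 kcal/mol. For toluene, the conductor-like model lowers the barrier by 1.8 kcal/mol; SMD lowers it by 1.1 kcal/mol.

B: In the conductor-like model the barrier comes out 1.7 kcal/mol lower in acetonitrile than in toluene.

A: By charge is meant the IAO charge. The labelled atoms are the ring atoms C2, C3, C4, C5, C6 and O7 as drawn, and the bonds that change at them are C6-C5, C3-O7, C6-C4, C2-C3, O7-C5 and C4-C2.

B: The labelled atoms bear 0.23 e more charge, whatever its sign, at the transition state than at the reactant end of the path. Take 100 steps computed alike whose labelled atoms bear over 0.10 e more charge, signs aside, at the transition state: acetonitrile in the conductor-like model lowers the barrier in 73 of them, leaves it about the same in 20 and raises it in 7; this step is among the 73 with the lower barrier; in SMD acetonitrile lowers this step's barrier.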